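Bonds that change in `C[c:3]1[n:9][n:1][n:8](-c2cccc(C#N)c2)[n:2]1>>C[C:3]#[N+:2][N-:8]c1cccc(C#N)c1.[N:9]#[N:1]`: C3-N9 and N8-N1 break, and nothing forms between atoms that were unbonded. C3-N2 and N1-N9 are the other two changes: both atom pairs stay bonded and differ in order between the two sides. All four belong to the same step.

Note to self: read the ring atom by atom. `C[c:3]1[n:9][n:1][n:8](-c2cccc(C#N)c2)[n:2]1` is a tetrazole, a five-membered ring of one carbon and four nitrogens. Going round: C3 to N9, N9 to N1, N1 to N8, N8 to N2, N2 back to C3. C3 carries the methyl group. N8 carries the aryl ring, a phenyl ring with a cyano group meta to that attachment. N9, N1 and N2 carry no substituent, and the structure is drawn with no formal charges.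

Now do the cutting by hand. N1 and N9 are neighbours, and the two bonds that break are the ring bonds on either side of that pair: C3-N9 on the N9 side, N8-N1 on the N1 side. So the pair comes out as one unit, `[N:9]#[N:1]`, dinitrogen, with N1-N9 drawn as a triple bond.

The three ring atoms left are C3, N2 and N8, now an open chain with the methyl group at one end and the aryl ring at the other. That chain is `C[C:3]#[N+:2][N-:8]c1cccc(C#N)c1`, a nitrile imine: C3-N2 is drawn as a triple bond, N2 bears a formal plus charge and N8 a formal minus charge, and these two cancel. The aryl ring, its cyano group and the methyl group are drawn the same on both sides. One molecule gives two.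

That leaves one question: how high is the saddle point between these structures?

Each number in a solvent rests on single points at the gas-phase geometries, in electronic energy at B3LYP-D3(BJ)/def2-SVP, and is set against the gas phase; the barrier is counted from the minimum at the reactant end of the path; up to 0.5 kcal/mol counts as about the same. The calculation finds a barrier of 37.3 kcal/mol in the gas phase for this ring cleavage. On one side of that saddle point stands `C[c:3]1[n:9][n:1][n:8](-c2cccc(C#N)c2)[n:2]1`, on the other `C[C:3]#[N+:2][N-:8]c1cccc(C#N)c1` with `[N:9]#[N:1]`. In acetonitrile the conductor-like model raises the barrier by 1.0 kcal/mol and SMD raises it by 1.9 kcal/mol. In toluene the conductor-like model raises the barrier by 0.6 kcal/mol and SMD raises it by 1.3 kcal/mol. Acetonitrile and toluene leave the barrier about where the other does, 0.4 kcal/mol apart, both in the conductor-like model. The charges are IAO charges. The labelled atoms are, as drawn, C3, N9, N1, N8 and N2, all the ring atoms of the tetrazole, and the bonds that change at them are C3-N9, N8-N1, C3-N2 and N1-N9. At the transition state the labelled atoms bear 0.48 e less charge, signs aside, than at the reactant end of the path. Of every 100 steps computed alike whose labelled atoms bear over 0.10 e less charge, signs aside, at the transition state, acetonitrile in the conductor-like model lowers the barrier in 31, leaves it about the same in 36 and raises it in 33: this step is one of the 33 with the higher barrier; in SMD acetonitrile raises this step's barrier.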